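What happens when these two molecules meet, and how high is the barrier of the step?

Start with what stands on the atoms that react, in the step as drawn: `O=C(C(F)(F)F)[C:9]#[N+:1][S-:5].CC[C:4](C1CC1)=[O:7]>>CC[C@:4]1(C2CC2)[S:5][N:1]=[C:9](C(=O)C(F)(F)F)[O:7]1`. The step drawn here, read from left to right, is a 1,3-dipolar cycloaddition of a nitrile sulfide to a carbonyl group.

The sulfur-bearing molecule, `O=C([C:9]#[N+:1][S-:5])C(F)(F)F`, has a chain of three atoms that runs C9, N1, S5. C9 is joined to N1 by a triple bond, N1 carries the formal positive charge, and S5, at the end of the chain, carries the formal negative charge and bears nothing else. On its other side C9 holds a carbonyl group, and the carbon of that carbonyl group bears a trifluoromethyl group. This carbonyl group keeps its bonds from left to right.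

The other molecule, `CC[C:4](=[O:7])C1CC1`, is a ketone. Its carbonyl carbon C4 carries an ethyl group and a cyclopropyl group, and its oxygen O7 is joined to C4 by a double bond and bears nothing else. Of the two carbonyl groups in the drawing, the ketone's is the one that reacts.

Two bonds form, and they join the ends of the chain to the two atoms of that carbonyl group: C9-O7 is one new bond and S5-C4 the other. C9-N1, a triple bond on the left, is a double bond on the right, and O7-C4 drops to a single bond. The product has a new five-membered ring of C4, S5, N1, C9 and O7, with no formal charges on N1 and S5. C4 now bears four different groups, and the drawing gives it one definite configuration.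

On geometries from B3LYP-D3(BJ)/def2-SVP throughout: electronic energies in the gas phase, with barriers from the separated molecules. -10.1 kcal/mol: by so much this step's barrier moves from B3LYP/def2-SVP, 12.7 kcal/mol, to B3LYP-D3(BJ)/def2-SVP, 2.6 kcal/mol. In its class, 42 steps computed alike, the same change comes to -7.5 kcal/mol in the median and to between -8.9 kcal/mol and -5.9 kcal/mol in eight of ten: this step lies under the lower end of that span. Add the class's median to a barrier at B3LYP/def2-SVP: in eight of ten or more of these steps the sum lay within 1.6 kcal/mol of the barrier at B3LYP-D3(BJ)/def2-SVP; on a next step of the class allow for as much. For this step the sum did not come within the allowance: 5.2 kcal/mol, 2.6 kcal/mol from its barrier at B3LYP-D3(BJ)/def2-SVP; taken as it is, the barrier at B3LYP/def2-SVP misses that at B3LYP-D3(BJ)/def2-SVP by 10.1 kcal/mol; this step is one of the 42 steps counted.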